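Let us put up the drawing that the forecaster met, with nothing else beside it: `CC(C)(C)OC(C)(C)[CH:1]=[O+:5][BH3-:3]>>CC(C)(C)OC(C)(C)[CH2:1][O:5][BH2:3]`. The step drawn here, read from left to right, is a hydride shift from boron to carbon in the Lewis adduct of a borane and a carbonyl compound. The forecaster thought that the hydride would have to reach C1 from a boron already sitting on O5.

Let us read the board with that in mind. On the left, B3 is bound to O5 and carries H3, while O5 is drawn double to C1. B3 bears a formal minus and O5 a formal plus, and both are neutral on the right. H3-C1 forms, B3-H3 breaks, and C1-O5 drops to a single bond. C1 also carries a tertiary carbon with two methyl groups and a tert-butoxy group.

The forecaster pictured H3 travelling through a ring of B3, O5, C1 and H3. The forecaster judged that this geometric constraint would be the main source of the barrier. The electronics were expected to be very favourable: boron on the oxygen should make C1 strongly electrophilic, and the hydride should leave from a formally negative boron. The forecaster assumed that the group on C1 would hardly touch the barrier because the hydride arrives from the side already bound to oxygen. The forecaster reasoned that the overall step would be strongly downhill. The forecaster concluded that the transition state would come early. The forecaster argued that B3-H3 would be only modestly stretched there and that H3-C1 would still be long. The forecaster guessed a figure for the barrier and one for each of these two distances.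

Now we turn to the calculation. The path has a single stage, and its transition state carries a single imaginary frequency of 326i cm-1. Let us look at that mode next. H3-C1 makes up 99% of the stretching of the two forming and breaking bonds in the imaginary mode, and B3-H3 makes up 1% of the stretching of the two forming and breaking bonds in the imaginary mode.

How high is the climb? The level is ωB97M-V/def2-TZVP//B3LYP-D3(BJ)/def2-SVP in the gas phase and the energies are given in electronic energy, unless something else is named; a barrier is counted from the reactant at its lowest located minimum. For this hydride shift we write down a 15.5 kcal/mol barrier in electronic energy above the reactant at its lowest located minimum at ωB97M-V/def2-TZVP//B3LYP-D3(BJ)/def2-SVP in the gas phase. The blind forecast of 14.0 kcal/mol for the barrier in electronic energy above the reactant at its lowest located minimum at ωB97M-V/def2-TZVP//B3LYP-D3(BJ)/def2-SVP in the gas phase was 1.5 kcal/mol too low, which counts as a hit. For the whole step the calculation adds a reaction energy in electronic energy between the separate, relaxed molecules of the two sides at ωB97M-V/def2-TZVP//B3LYP-D3(BJ)/def2-SVP in the gas phase that comes to -37.1 kcal/mol.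

Now the distances, with the bond that breaks at the top of the board. We note a B3-H3 distance of 1.23 Å at the reactant end of the path, and then a B3-H3 distance of 1.25 Å at the transition state. The forecast of 1.35 Å for B3-H3 was 0.10 Å too long, which counts as a hit. The bond that forms comes next, and the optimised saddle point has an H3-C1 distance of 2.00 Å. The forecast of 1.55 Å for H3-C1 was 0.45 Å too short. At the other end we note an H3-C1 distance of 1.10 Å at the product end of the path.

Next comes the electronic bookkeeping. Bond orders are Wiberg bond orders in the IAO basis and charges are IAO charges, at B3LYP-D3(BJ)/def2-SVP. At the saddle point we note H3-C1 with a bond order of 0.09 at the transition state and B3-H3 with a bond order of 0.83. The two links to O5 appear as C1-O5 with a bond order of 1.47 and B3-O5 with a bond order of 0.59.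

We set each charge beside its starting value. The boron has B3 with a charge of -0.26 e at the reactant end of the path, and then B3 with a charge of -0.19 e at the transition state. The migrating hydrogen has H3 with a charge of -0.06 e at the reactant end of the path, and then H3 with a charge of -0.01 e at the transition state. The receiving carbon has C1 with a charge of 0.27 e at the reactant end of the path, and then C1 with a charge of 0.30 e at the transition state.

Where along the path does the saddle point stand? H3-C1 has made 10% of its change in bond order, and B3-H3 has made 15% of its change in bond order. The two forming and breaking bonds have made 12% of their change in bond order on average. The blind forecast that the transition state would be early holds: this is an early transition state.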